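The bonds to make in `Fc1c(F)c(F)c([N:2]=[N+:5]=[N-:3])c(F)c1F.C1C[CH:1]=[CH:9]O1>>Fc1c(F)c(F)c([N:2]2[N:5]=[N:3][C@@H:9]3OCC[C@H:1]23)c(F)c1F` are N2-C1 and N3-C9. C1-C9 drops to a single bond, and N2-N5 drops to a single bond as well. Let us read the drawing slowly. C1 and C9 are the two carbons of the double bond in `C1=COCC1`, and N2 and N3 are the two ends of the nitrogen chain, with N5 between them. The new ring has five atoms.

Now the one change. We keep that ring partner and swap the group on N2: `[N-:3]=[N+:5]=[N:2]c1c(F)c(F)c(F)c(F)c1F` carries pentafluorophenyl, and `CS(=O)(=O)[N:2]=[N+:5]=[N-:3]` carries methylsulfonyl. The group sits directly on an atom that gains a bond, and N3, the other nitrogen that gains one, stands at the opposite end of the chain.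

What does the swap do to the barrier? At the transition state, how long is N2-C1, the bond at the atom that carries the group, and how long is N3-C9? Where does each member end up?

We need the ground rules on the board: here the level is ωB97M-V/def2-TZVP//B3LYP-D3(BJ)/def2-SVP in the gas phase, energies are told in electronic energy and a barrier is measured from the separated molecules, save where something else is named. We start with the height of the saddle point, and here going from the methylsulfonyl member to the pentafluorophenyl member lowers the barrier in electronic energy above the separated molecules at ωB97M-V/def2-TZVP//B3LYP-D3(BJ)/def2-SVP in the gas phase by 1.2 kcal/mol, from 19.0 kcal/mol to 17.8 kcal/mol.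

Now we look at each saddle point in turn, with the two forming bonds side by side. Take methylsulfonyl: N2-C1 at the transition state of the methylsulfonyl member, 2.20 Å, is longer than N3-C9, 2.15 Å. Take pentafluorophenyl: N2-C1 at the transition state of the pentafluorophenyl member, 2.18 Å, and N3-C9, 2.15 Å, are about the same.

Before we set the members against each other, we add one definition: by bond order is meant the Wiberg bond order in the IAO basis, at B3LYP-D3(BJ)/def2-SVP. Member against member, the two members are about the same in the N2-C1 distance, the N3-C9 distance, the mean share of their change in bond order that the two forming bonds have made and the synchronicity, all at the transition state. As for the place of the saddle point on the path, the transition state is early in both members.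

The path ends at the closed rings `Fc1c(F)c(F)c(N2N=N[C@@H]3OCC[C@@H]32)c(F)c1F` and `CS(=O)(=O)N1N=N[C@H]2OCC[C@H]21`, and there the reaction energy in electronic energy between the separate, relaxed molecules of the two sides at ωB97M-V/def2-TZVP//B3LYP-D3(BJ)/def2-SVP in the gas phase for the methylsulfonyl member, -33.0 kcal/mol, is higher than that for the pentafluorophenyl member, -34.3 kcal/mol.

We return to the barrier once more: the barrier in electronic energy above the separated molecules at B3LYP-D3(BJ)/def2-SVP in the gas phase for the methylsulfonyl member, 10.2 kcal/mol, and that for the pentafluorophenyl member, 11.1 kcal/mol, are about the same.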